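I start with the ring of five reacting atoms at the saddle point, and I read its members off the reaction as drawn: `C=C[N:9]=[N+:4]=[N-:5].C/[CH:1]=[CH:7]/C1CCC1>>C=C[N:9]1[N:4]=[N:5][C@@H:7](C2CCC2)[C@@H:1]1C`. The ring holds N9, N4 and N5 from the azide chain, and C1 and C7 from the alkene. The step drawn here, read from left to right, is a 1,3-dipolar cycloaddition of an azide to an alkene. Now the atoms, one by one. N9 carries the vinyl group. N4 is the middle nitrogen, with the formal plus charge. N5 is the end nitrogen, with the formal minus charge. C1 carries the methyl group, and C7 carries the cyclobutyl group. Two bonds form: N9-C1 and N5-C7. N9-N4 drops to a single bond. C1-C7 drops to a single bond too. C1 and C7 both end up as stereocentres in the product.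

Next, the structures behind the energies. The saddle point and the minima on both sides were optimised at B3LYP-D3(BJ)/def2-SVP. Every other level here is a single point on those structures. That leaves me three questions. How high is the barrier at the geometry's own level? What does each other level give for it? How far does each of those numbers stand from the first?

What follows is electronic energy at B3LYP-D3(BJ)/def2-SVP in the gas phase, with each barrier counted from the separated molecules, wherever nothing else is named. I begin at home, with a barrier of 13.5 kcal/mol in electronic energy above the separated molecules at B3LYP-D3(BJ)/def2-SVP in the gas phase. For the whole step I note a -32.3 kcal/mol reaction energy in electronic energy between the separate, relaxed molecules of the two sides at B3LYP-D3(BJ)/def2-SVP in the gas phase.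

Now I keep the basis set and swap the functional. The climb here comes out as a barrier of 17.9 kcal/mol in electronic energy above the separated molecules at ωB97X-D/def2-SVP//B3LYP-D3(BJ)/def2-SVP in the gas phase. The step as a whole carries a -39.4 kcal/mol reaction energy in electronic energy between the separate, relaxed molecules of the two sides at ωB97X-D/def2-SVP//B3LYP-D3(BJ)/def2-SVP in the gas phase. I write the shift down: set against B3LYP-D3(BJ)/def2-SVP, ωB97X-D/def2-SVP//B3LYP-D3(BJ)/def2-SVP raises the barrier, counted from the separated molecules, by 4.4 kcal/mol; both barriers are in electronic energy in the gas phase.

Next in line, I change the basis set. I note a barrier of 22.1 kcal/mol in electronic energy above the separated molecules at ωB97X-D/def2-TZVP//B3LYP-D3(BJ)/def2-SVP in the gas phase. Beside it stands a -32.7 kcal/mol reaction energy in electronic energy between the separate, relaxed molecules of the two sides at ωB97X-D/def2-TZVP//B3LYP-D3(BJ)/def2-SVP in the gas phase. Again I write the shift down: set against B3LYP-D3(BJ)/def2-SVP, ωB97X-D/def2-TZVP//B3LYP-D3(BJ)/def2-SVP raises the barrier, counted from the separated molecules, by 8.6 kcal/mol; both barriers are in electronic energy in the gas phase.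

Last, I swap the functional once more and stay on that same basis set. Here I have a barrier of 20.3 kcal/mol in electronic energy above the separated molecules at ωB97M-V/def2-TZVP//B3LYP-D3(BJ)/def2-SVP in the gas phase. The step carries a -34.9 kcal/mol reaction energy in electronic energy between the separate, relaxed molecules of the two sides at ωB97M-V/def2-TZVP//B3LYP-D3(BJ)/def2-SVP in the gas phase. One shift remains: set against B3LYP-D3(BJ)/def2-SVP, ωB97M-V/def2-TZVP//B3LYP-D3(BJ)/def2-SVP raises the barrier, counted from the separated molecules, by 6.8 kcal/mol; both barriers are in electronic energy in the gas phase.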